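The bonds I have to make in `CC(=O)[C:7](C)=[N+:1]=[N-:4].FC(F)(F)[N:2]=[CH2:8]>>CC(=O)[C@@:7]1(C)[N:1]=[N:4][N:2](C(F)(F)F)[CH2:8]1` are C7-C8 and N4-N2. I read the left side. C7 carries a methyl group and an acetyl group, and it is the carbon end of the diazo unit C7, N1, N4. On the other molecule, N2 carries the trifluoromethyl group and C8 is a methylene end. C7-N1 drops to a single bond. C8-N2 drops to a single bond. On the right, C7, N1, N4, N2 and C8 stand in one ring of five atoms, with N1 and N4 joined by a double bond. As drawn, from left to right, this step is a 1,3-dipolar cycloaddition of a diazo compound to an imine.

I commit to one set of structures: the saddle point and the minima on both sides are optimised at B3LYP-D3(BJ)/def2-SVP, and every other level is a single point on those structures. At the saddle point the reacting atoms form a ring of five atoms, and the carbonyl group on C7 is s-trans. Now the open points. How high is the barrier? How far does its number differ from level to level? And what separates the two sides in energy at each level? Here the level is B3LYP-D3(BJ)/def2-SVP in the gas phase, energies are told in electronic energy and a barrier is measured from the separated molecules, save where something else is named.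

I take the other basis sets before anything else. From B3LYP-D3(BJ)/def2-SVP to B3LYP-D3(BJ)/6-31G(d)//B3LYP-D3(BJ)/def2-SVP the barrier, counted from the separated molecules, moves by 1.0 kcal/mol: the two values count as about the same; both barriers are in electronic energy in the gas phase. Next comes the second basis set. From B3LYP-D3(BJ)/def2-SVP to B3LYP-D3(BJ)/def2-TZVP//B3LYP-D3(BJ)/def2-SVP the barrier, counted from the separated molecules, rises by 3.8 kcal/mol; both barriers are in electronic energy in the gas phase. Then I turn to the two levels with other functionals. From B3LYP-D3(BJ)/def2-SVP to PBE0-D3(BJ)/def2-TZVP//B3LYP-D3(BJ)/def2-SVP the barrier, counted from the separated molecules, rises by 1.5 kcal/mol; both barriers are in electronic energy in the gas phase. I finish the shifts with the one still open: from B3LYP-D3(BJ)/def2-SVP to ωB97X-D/def2-TZVP//B3LYP-D3(BJ)/def2-SVP the barrier, counted from the separated molecules, rises by 4.8 kcal/mol; both barriers are in electronic energy in the gas phase.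

With the shifts written down, I turn to the barriers themselves, in the same order. Level after level on the same structures (the saddle point and the minima on both sides, from B3LYP-D3(BJ)/def2-SVP), the barrier in electronic energy above the separated molecules in the gas phase reads 9.8 kcal/mol at B3LYP-D3(BJ)/def2-SVP, 8.8 kcal/mol at B3LYP-D3(BJ)/6-31G(d), 13.6 kcal/mol at B3LYP-D3(BJ)/def2-TZVP, 11.3 kcal/mol at PBE0-D3(BJ)/def2-TZVP and 14.6 kcal/mol at ωB97X-D/def2-TZVP.

Now the two ends of the step. For these, the calculation has a reaction energy of -19.1 kcal/mol at B3LYP-D3(BJ)/def2-SVP in the gas phase, in electronic energy, between the separate, relaxed molecules of the two sides. The same structures carry a reaction energy of -19.5 kcal/mol at B3LYP-D3(BJ)/6-31G(d)//B3LYP-D3(BJ)/def2-SVP in the gas phase, in electronic energy, between the separate, relaxed molecules of the two sides and a reaction energy of -12.3 kcal/mol at B3LYP-D3(BJ)/def2-TZVP//B3LYP-D3(BJ)/def2-SVP in the gas phase, in electronic energy, between the separate, relaxed molecules of the two sides. The remaining two single points come to a reaction energy of -22.7 kcal/mol at PBE0-D3(BJ)/def2-TZVP//B3LYP-D3(BJ)/def2-SVP in the gas phase, in electronic energy, between the separate, relaxed molecules of the two sides and a reaction energy of -20.6 kcal/mol at ωB97X-D/def2-TZVP//B3LYP-D3(BJ)/def2-SVP in the gas phase, in electronic energy, between the separate, relaxed molecules of the two sides.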